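`CCC(=O)[C:2]1=[C:8](C(=O)OC)[C@H:6]2O[C@@H:9]1[CH:1]=[CH:3]2`

Groups on the drawing: C2 carries a propanoyl group and C8 a methyl ester, at the two ends of the substituted ring double bond, and the bridgehead carbons next to them, C6 and C9, each carry one hydrogen and the bridging oxygen: `CCC(=O)[C:2]1=[C:8](C(=O)OC)[C@H:6]2O[C@@H:9]1[CH:1]=[CH:3]2>>CCC(=O)[C:2]#[C:8]C(=O)OC.o1[cH:6][cH:3][cH:1][cH:9]1`.

The step drawn here, read from left to right, is a retro-Diels-Alder loss of an alkyne from a 7-oxanorbornadiene to a furan.

The left side is one bicyclic molecule: a six-membered carbon ring with two double bonds, spanned by a single oxygen bridge. The right side is two molecules. One is an open-chain alkyne with a ketone carbonyl on one side of the triple bond and an ester carbonyl on the other. The other is furan, a five-membered ring of four carbons and one oxygen, with no substituent on it.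

Two bonds break: C6-C8 and C9-C2. Each of them joins a bridgehead carbon to a carbon of the substituted double bond. C2-C8, drawn double on the left, is drawn triple on the right. The atoms of the furan ring, C6, C3, C1, C9 and the bridging oxygen, are already linked in a ring on the left. In that ring C6-C3 and C1-C9 rise to double bonds, and C3-C1 drops to a single bond. No bond on the right joins a pair of atoms that was unbonded on the left. C6 and C9 are drawn as stereocentres on the left; on the right each has three neighbours.

The two reaction energies told here are taken between the separate, relaxed molecules of the two sides, as the product side's energy less the reactant side's; in this class one molecule becomes two; the geometries, the harmonic frequencies and the energies all come from one level, B3LYP-D3(BJ)/def2-SVP in the gas phase. The electronic reaction energy of this step, 21.8 kcal/mol, becomes 18.6 kcal/mol with zero-point energy: the correction amounts to -3.2 kcal/mol. The correction is a change in zero-point energy, the energy that every vibration keeps even at absolute zero: two molecules made from one have fewer vibrations together than the one had. Across all classes, over 8,144 computed steps in which one molecule becomes two (none larger than 24 non-hydrogen atoms), around a median of -3.8 kcal/mol, four in five of the corrections lie from -5.0 kcal/mol to -2.4 kcal/mol; a step of an unknown class can go by this: take 3.8 kcal/mol off its electronic reaction energy, give or take 1.4 kcal/mol. Narrowed to this class (242 counted steps) the median correction is -3.8 kcal/mol and four in five fall between -4.4 kcal/mol and -3.0 kcal/mol; the step told here stands inside that range. For a further step of the class: take 3.8 kcal/mol off its electronic reaction energy to obtain the one with zero-point energy; margin 0.8 kcal/mol, that range's farthest reach from its median; the two margins come from how far the corrections scatter; the error of the level itself is in neither. This step by the coarser rule: 18.0 kcal/mol, against 18.6 kcal/mol from the calculation, a gap of 0.6 kcal/mol, inside that rule's margin of 1.4 kcal/mol. The class's rule yields 21.8 kcal/mol less 3.8 kcal/mol, that is 18.0 kcal/mol, and leaves 0.6 kcal/mol to the computed 18.6 kcal/mol: inside the class's margin of 0.8 kcal/mol; of the two rules neither lands nearer.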